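One bond has to be made and one has to be broken: in `C[N+:7](C)([O-:3])[CH2:6][C:2]#[C:8]Cc1ccccc1>>C[N:7](C)[O:3][C:8](Cc1ccccc1)=[C:2]=[CH2:6]`, C8-O3 forms and C6-N7 breaks. The step drawn here, read from left to right, is a [2,3] shift of propargylamine N-oxides to O-allenyl hydroxylamines. Look at the left-hand structure. O3 carries the negative formal charge and sits on N7, which carries the positive one and two methyl groups. N7 is joined to the methylene carbon C6, C6 is joined to the alkyne carbon C2, and C2 is joined by the triple bond to C8, which bears the benzyl group. Now look at the right-hand structure. The formal charges are gone, and O3 stands between N7 and C8. C2-C6 rises to a double bond, and C8-C2, drawn triple on the left, is drawn double on the right. So C6, C2 and C8 make up an allene, and the oxygen stays on the nitrogen.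

How high is the climb to the saddle point between these two structures? And when you quote that height, which number do you mean? One saddle point can carry several numbers, so let us take them in order.

Fix the ground first: the level is ωB97M-V/def2-TZVP//B3LYP-D3(BJ)/def2-SVP in the gas phase, the energies are given in electronic energy and a barrier is counted from the reactant at its lowest located minimum, unless something else is named. For this step the calculation gives a barrier of 21.9 kcal/mol at ωB97M-V/def2-TZVP//B3LYP-D3(BJ)/def2-SVP in the gas phase, in electronic energy, above the reactant at its lowest located minimum.

What does zero-point energy do to that? The step now shows a barrier of 20.2 kcal/mol at ωB97M-V/def2-TZVP//B3LYP-D3(BJ)/def2-SVP in the gas phase, in electronic energy with zero-point energy, above the reactant at its lowest located minimum. And enthalpy? Next comes a barrier of 20.1 kcal/mol at ωB97M-V/def2-TZVP//B3LYP-D3(BJ)/def2-SVP in the gas phase, in enthalpy, above the reactant at its lowest located minimum. As a shift, the barrier, counted from the reactant at its lowest located minimum, falls by 1.8 kcal/mol when enthalpy takes the place of electronic energy at B3LYP-D3(BJ)/def2-SVP in the gas phase.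

What about free energy, with every vibration treated as harmonic? You get a barrier of 20.2 kcal/mol at ωB97M-V/def2-TZVP//B3LYP-D3(BJ)/def2-SVP in the gas phase, in free energy (harmonic, 1 atm), above the reactant at its lowest located minimum. There is a shift to report here as well: the barrier, counted from the reactant at its lowest located minimum, falls by 1.7 kcal/mol when free energy (harmonic, 1 atm) takes the place of electronic energy at B3LYP-D3(BJ)/def2-SVP in the gas phase.

What is left to choose? The low modes come next. The treatment of low modes after Grimme gives each vibration an entropy between that of a harmonic oscillator and that of a free rotor, the softer the vibration the closer to the rotor, while zero-point energy and enthalpy stay harmonic. With that treatment you read a barrier of 20.2 kcal/mol at ωB97M-V/def2-TZVP//B3LYP-D3(BJ)/def2-SVP in the gas phase, in free energy (low modes after Grimme, 1 atm), above the reactant at its lowest located minimum.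

Then there is the standard state. The harmonic treatment has a barrier of 20.2 kcal/mol at ωB97M-V/def2-TZVP//B3LYP-D3(BJ)/def2-SVP in the gas phase, in free energy (harmonic, 1 M), above the reactant at its lowest located minimum. The treatment after Grimme has a barrier of 20.2 kcal/mol at ωB97M-V/def2-TZVP//B3LYP-D3(BJ)/def2-SVP in the gas phase, in free energy (low modes after Grimme, 1 M), above the reactant at its lowest located minimum.

Where does the step lead? The step has a reaction energy of -14.5 kcal/mol at ωB97M-V/def2-TZVP//B3LYP-D3(BJ)/def2-SVP in the gas phase, in electronic energy, between the minima at the two ends of the path. The path also has a reaction energy of -19.7 kcal/mol at B3LYP-D3(BJ)/def2-SVP in the gas phase, in electronic energy, between the minima at the two ends of the path.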